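Student: How high is the barrier of `C[C:1]1=[CH:7][CH2:2][N:3]=[N:5][C@H:6]1C>>C/[C:1]([CH:7]=[CH2:2])=[CH:6]/C.[N:3]#[N:5]`, and how far does that barrier differ from one calculation to another?

Tutor: Let us begin with the groups, reading the left side. The reactant `C[C:1]1=[CH:7][CH2:2][N:3]=[N:5][C@H:6]1C` is a six-membered ring of four carbons and two nitrogens. C6 carries a methyl group and one hydrogen and is bonded to N5. C2 is a methylene group bonded to N3, and it has no substituent besides its two hydrogens. C1, next to C6, carries the second methyl group, and C7, next to C2, carries one hydrogen. N3 and N5 are joined by a double bond and carry nothing else. So each nitrogen has one carbon neighbour in the ring, and each of those two carbons is attached to one end of the double bond C7-C1.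

Now read the right side. The nitrogens leave as `[N:3]#[N:5]`, and for that C2-N3 breaks and C6-N5 breaks, so two bonds break and the ring is open. What remains is a chain of four carbons in the order C2, C7, C1, C6, and this chain with its two methyl groups is the open diene `[CH2:2]=[CH:7]/[C:1](C)=[CH:6]\C`. In that chain C2-C7 rises to a double bond and C1-C6 rises to a double bond, while C7-C1 drops to a single bond. N5-N3 rises to a triple bond. The methyl group on C1 stays on C1 and the one on C6 stays on C6, so C6, the one stereocentre of the reactant, ends as a carbon of a double bond.

How high the path over all these changes stands is a question for the calculation. Energies are electronic, at B3LYP-D3(BJ)/def2-SVP; the barrier is counted from the minimum at the reactant end of the path; each number in a solvent rests on single points at the gas-phase geometries and is set against the gas phase; 0.5 kcal/mol or less counts as about the same. The calculation gives this step a barrier of 13.8 kcal/mol in the gas phase. With the conductor-like model, acetonitrile raises the barrier by 2.3 kcal/mol; toluene raises it by 1.3 kcal/mol. With SMD, acetonitrile raises the barrier by 3.0 kcal/mol; toluene raises it by 1.6 kcal/mol. For acetonitrile SMD leaves the barrier 0.7 kcal/mol above the conductor-like model's, the larger of the two gaps between the models. Charges are IAO charges. The labelled atoms are the six ring atoms as drawn, the carbons C1, C2, C6 and C7 and the nitrogens N3 and N5, and the bonds that change at them are C2-N3 and C6-N5, which break, C2-C7 and C1-C6, which rise to double bonds, C7-C1, which drops to a single bond, and N5-N3, which rises to a triple bond. At the transition state the labelled atoms bear about as much charge, signs aside, as at the reactant end of the path. Of every 100 steps computed alike whose labelled atoms bear about as much charge, signs aside, at the transition state, acetonitrile in the conductor-like model lowers the barrier in 48, leaves it about the same in 35 and raises it in 17: this step is one of the 17 with the higher barrier; in SMD acetonitrile raises this step's barrier.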